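For the step `C#[C:3]/[C:8](N)=[N:2]\[C:5](N)=O>>C#[C:3][C:5](N)=O.N[C:8]#[N:2]`, how high is the barrier, and how long are C5-C3, C8-C3 and C5-N2 at the transition state? Give the answer in the following convention. The RGD1 data set reports no path followed from this saddle point at a DFT level; it assigned the saddle point to this reaction with a trained classifier. The saddle point and the energies are the set's: electronic energies at B3LYP-D3/TZVP in the gas phase, each side as the set optimised it, each molecule on its own. Ours, at B3LYP-D3(BJ)/def2-SVP on the set's geometries, are the bond orders (Wiberg, IAO basis) and the IAO charges.

Read the structures. In the reactant, C8 carries the ethynyl carbon C3, an amino group and a double bond to N2, and N2 is bonded to the carbonyl carbon C5 of a carboxamide group. In the products, C3 sits on C5, giving the alkynyl amide `C#[C:3][C:5](N)=O`, and C8 and N2 remain joined in `[N:2]#[C:8]N`, where they share a triple bond. So C5-C3 forms, while C8-C3 breaks and C5-N2 breaks. The atoms C3, C8, N2 and C5 make up a ring of four atoms at the transition state.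

What are the three distances in that ring? The optimised saddle point has lengths of 1.83 Å for C5-C3 and 1.76 Å for C8-C3 and 1.94 Å for C5-N2 at the transition state.

How far has each bond changed there? In terms of bond order, C5-C3 stands at 48% of its change in bond order, and C8-C3 stands at 47% of its change in bond order. For the third bond, C5-N2 stands at 64% of its change in bond order. Where does the saddle point lie between the two sides? By the average, the three forming and breaking bonds have made 53% of their change in bond order on average, and this is a central transition state.

How high is the climb? The calculation finds a barrier above the reactant that comes to 98.2 kcal/mol. How do the two sides compare in energy? The computed result is a reaction energy that comes to 22.5 kcal/mol. For the back reaction there is a reverse barrier of 75.7 kcal/mol above the separate products.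

In short: a barrier of 98.2 kcal/mol above the reactant at B3LYP-D3/TZVP; C5-C3 at 1.83 Å and C8-C3 at 1.76 Å and C5-N2 at 1.94 Å at the transition state.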